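Notes to self on this one. Start at the reactant end of the path, before any bond has started to change. The whole step, with labels on the reacting atoms, is `CCC[C:5]1=[C:7](C)[CH2:8][N:2]=[N:3][CH2:4]1>>CCC[C:5]([C:7](C)=[CH2:8])=[CH2:4].[N:2]#[N:3]`. The step drawn here, read from left to right, is a retro-Diels-Alder loss of dinitrogen from a 3,6-dihydropyridazine to a diene.

The reactant is `CCC[C:5]1=[C:7](C)[CH2:8][N:2]=[N:3][CH2:4]1`, a single ring of six atoms with no formal charges. Going round it, the atoms are C5, C7, C8, N2, N3 and C4, and C4 closes back onto C5. Two double bonds are drawn in this ring, one between C5 and C7 and one between N2 and N3. The two nitrogens are neighbours, and each is bonded to one methylene carbon: N2 to C8, N3 to C4.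

Now the groups. C5 bears a propyl chain and C7 bears a methyl group. C8 and C4 carry two hydrogens each and no other substituent. So each methylene carbon has a substituted alkene carbon next to it: C8 stands beside the methyl-bearing C7, and C4 stands beside the propyl-bearing C5. The two sides of the ring differ in that one respect, methyl on one and propyl on the other.

Then the changes, bond by bond. C8-N2 breaks. C4-N3 breaks. These are the two bonds that break, and no bond forms between atoms that were unbonded in the reactant. C8-C7 rises to a double bond, and C5-C4 rises to a double bond too. C7-C5 drops to a single bond. N3-N2 rises to a triple bond.

That leaves two molecules. One is `[N:2]#[N:3]`, dinitrogen, holding N2 and N3. The other is the diene `[CH2:8]=[C:7](C)[C:5](=[CH2:4])CCC`, an open chain of four carbons running C4, C5, C7, C8. C4 and C8 are now its methylene ends, and C5 and C7 are its inner carbons. The propyl chain is still on C5 and the methyl group is still on C7. No hydrogen changes its carbon anywhere in the step.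

How far a bond has come means the share that it has made of its change in Wiberg bond order between the path's two ends; energies are electronic, at B3LYP-D3(BJ)/def2-SVP, in the gas phase, counted from the minimum at the reactant end of the path. 12.0 kcal/mol is the barrier, -30.2 kcal/mol the reaction energy. The saddle point in numbers: C8-N2 1.85 Å (bond order 0.58) and C4-N3 1.83 Å (bond order 0.59). The 274 steps of its class, computed alike, have a median of 38% for how far the two breaking bonds have come at the saddle point, and eight of ten lie between 35% and 41%; here it is 40% on the mean: this step lies at the upper edge of that span, within a point of its end. Of these steps the half with a reaction energy of -31.5 kcal/mol or under has its saddle points at a median of 38%, the other half at 39%: within a point of each other: in this class the two halves do not part; this step is of the less downhill half. Three classes computed alike, in the order of their median reaction energies, each with that median and with the median of how far the bonds have come at its saddle points: this step's class, 274 steps: -31.5 kcal/mol, 38%; a 4 pi electrocyclic ring closure of a pentadienyl cation, 43 steps: -19.5 kcal/mol, 29%; a four-electron ring opening of a 1-azetine, 284 steps: -6.2 kcal/mol, 46%. A next step of this step's class has 3 points to allow for around the class's median: eight of ten or more of its steps keep within that. With the geometries unchanged, a better level, ωB97M-V/def2-TZVP, gives this step a reaction energy of -35.3 kcal/mol. At ωB97M-V/def2-TZVP the median reaction energy for this step's class would be about -36 kcal/mol in place of -31.5 kcal/mol.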